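The bonds that have to be made and broken in `[H]/N=[CH:1]\[O:9][N:8](C)C>>[H]/N=[CH:1]\[N+:8](C)(C)[O-:9]` are two: N8-C1 forms and C1-O9 breaks. The steps of one class all share one pattern of changing bonds between the same elements; in this step a carbon-nitrogen bond forms and a carbon-oxygen bond breaks; the members are steps that start from one molecule, taken from two public data sets and computed anew. The class takes in which changing bonds share an atom and leaves out all else in a structure; in size the members go up to 10 non-hydrogen atoms.

What is the reactant? It is an open-chain molecule of six non-hydrogen atoms, with no ring and no formal charge. At one end stands an imino nitrogen that carries a hydrogen. That nitrogen is double-bonded to C1.

What sits at the reacting atoms? C1 bears one hydrogen, the double bond to the imino nitrogen, and a single bond to O9. O9 has two neighbours, C1 and N8, and stands in the middle of the three-atom row C1, O9, N8. N8 bears two methyl groups as well as O9. The two ends of that row, C1 and N8, share no bond in the reactant.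

What is new in the product? Its atoms are those of the reactant, and the two structures are isomers. The new bond N8-C1 gives N8 four neighbours and a formal positive charge. O9 now has N8 as its one neighbour and bears a formal negative charge. The two formal charges stand on adjacent atoms, and the molecule as a whole is neutral.

B3LYP-D3(BJ)/def2-SVP for energies, geometries and harmonic frequencies alike, an ideal gas at 298.15 K and 1 atm; in this class one molecule passes through the saddle point, and barriers count from the minimum at the reactant end of the path. A Gibbs free energy of activation adds to the electronic barrier the changes in zero-point energy, thermal enthalpy and, times minus the temperature, entropy. This step's barrier: 43.3 kcal/mol in electronic energy, 43.2 kcal/mol in free energy; the correction is -0.1 kcal/mol. Four in five of 111 counted steps of the class show a correction from -2.4 kcal/mol to -0.5 kcal/mol, median -1.6 kcal/mol; this step's correction lies over that range. With 1.6 kcal/mol taken off, the electronic barrier met the barrier in free energy within 1.1 kcal/mol in at least four of five counted steps; the same serves for a further step of the class. For this step the median correction gives 41.7 kcal/mol, the computed barrier 43.2 kcal/mol: a gap of 1.5 kcal/mol, outside the margin.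

How often such an estimate holds was counted on some computed cases of the class; for further cases it may hold less often.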